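`F[C:8]F.Br[C:5]1=[CH:4]CCC1`

Two fluorine atoms sit on C8, the carbon of difluorocarbene, `F[C:8]F`. A bromine atom sits on C5 and a hydrogen atom on C4, the two ends of the double bond of bromocyclopentene, `Br[C:5]1=[CH:4]CCC1`. Three methylene carbons complete the five-membered ring of this alkene.

What do the two molecules give? The drawing ends in one molecule, `F[C:8]1(F)[C@@:5]2(Br)CCC[C@@H:4]12`.

The step drawn here, read from left to right, is an addition of a singlet carbene to an alkene (cyclopropanation).

Which bonds are new, and which are gone? C8-C5 and C8-C4 form. C5-C4 drops to a single bond. No bond is gone from the drawing.

What does the product hold? It holds a three-membered ring fused to a five-membered ring. The two rings share C5-C4. C5 and C4 are drawn as stereocentres.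

The comparison is of electronic energies in the gas phase; reaction energies are differences between the separate, relaxed molecules of the two sides; the geometries come from B3LYP-D3(BJ)/def2-SVP and stay the same at both levels.

From B3LYP-D3(BJ)/def2-SVP to B3LYP-D3(BJ)/def2-TZVP this step's reaction energy goes from -53.6 kcal/mol to -44.4 kcal/mol; that is a shift of +9.2 kcal/mol.

Among the 134 steps counted for this class, the median shift is +9.4 kcal/mol and eight of ten fall between +8.7 kcal/mol and +10.1 kcal/mol; this step, one of those counted, lies inside that span.

Given a further step of the class, the reaction energy at B3LYP-D3(BJ)/def2-TZVP is estimated as the one at B3LYP-D3(BJ)/def2-SVP plus 9.4 kcal/mol, usually to within 0.7 kcal/mol, that span's farthest reach from its median; it is the shift's spread that the margin measures: how near either level comes to the true value is another matter.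

Applied to this step, the rule turns -53.6 kcal/mol into -44.2 kcal/mol (plus 9.4 kcal/mol); the value computed at B3LYP-D3(BJ)/def2-TZVP is -44.4 kcal/mol; the two values lie 0.2 kcal/mol apart, inside the margin.

How often such an estimate holds was counted on some computed cases of the class; for further cases it may hold less often.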